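In `COC(=O)[C:8]1=[C:1](c2ccc(C(C)=O)cc2)[O:10][C:5](=[O:6])[C:7]1=[O:4]>>COC(=O)[C:8]([C:1](c1ccc(C(C)=O)cc1)=[O:10])=[C:7]=[O:4].[C-:5]#[O+:6]`, C8 bears a methyl ester group and C1 bears a phenyl ring with an acetyl group in the para position, while C5 and C7 are the two ring carbonyl carbons, with O6 on C5 and O4 on C7. As drawn, from left to right, this step is a loss of carbon monoxide from a furan-2,3-dione to an alpha-oxoketene.

The reactant `COC(=O)[C:8]1=[C:1](c2ccc(C(C)=O)cc2)[O:10][C:5](=[O:6])[C:7]1=[O:4]` is a five-membered ring of four carbons and one oxygen, O10. C8 and C1 share the double bond of this ring, O10 links C1 to C5, and C7 stands between C5 and C8.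

Two molecules stand on the product side. The first, `COC(=O)[C:8](=[C:7]=[O:4])[C:1](=[O:10])c1ccc(C(C)=O)cc1`, is an open chain: C1 is a ketone carbonyl carbon with O10, and C7 is the ketene carbon, double-bonded to both C8 and O4. The second, `[C-:5]#[O+:6]`, is carbon monoxide, built from C5 and O6 and drawn with a negative formal charge on C5 and a positive one on O6.

Two bonds break: O10-C5 and C5-C7. Both belong to C5, and with them the ring is gone. No pair of atoms is bonded on the product side that was unbonded in the reactant, and what is new lies in the order of bonds already present. O10-C1 rises to a double bond. C7-C8 rises to a double bond. C8-C1 drops to a single bond. C5-O6 rises to a triple bond.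

A reaction energy is the difference between the separate, relaxed molecules of the two sides; all energies are electronic energies in the gas phase; one set of geometries, optimised at B3LYP-D3(BJ)/def2-SVP, serves both levels. This step's reaction energy reads 21.2 kcal/mol at B3LYP-D3(BJ)/def2-SVP and 13.7 kcal/mol at B3LYP-D3(BJ)/def2-TZVP: a shift of -7.5 kcal/mol. In this class, with 350 steps counted, the median shift is -6.6 kcal/mol, with eight of ten between -7.7 kcal/mol and -6.1 kcal/mol; this step is among those counted and lies inside that span. As to a further step of the class, the reaction energy at B3LYP-D3(BJ)/def2-TZVP is estimated as the one at B3LYP-D3(BJ)/def2-SVP less 6.6 kcal/mol; the margin is 1.1 kcal/mol, as far as that span reaches from the median; such a margin covers the move from one level to the other and says nothing of the error left at the second. For this step the rule yields 21.2 kcal/mol less 6.6 kcal/mol, that is 14.6 kcal/mol, where B3LYP-D3(BJ)/def2-TZVP gives 13.7 kcal/mol, 0.9 kcal/mol away, inside the margin.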